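Read as drawn, the two partners are `[NH:4]=[CH2:7]` and `[H]/N=[C:9](/C(=O)O)[NH:3]C`. In the imine, N4 carries one hydrogen and C7 two. In the other partner, C9 bears three groups: an imino nitrogen, a carboxylic acid group and the methylamino nitrogen N3, which in turn holds a methyl group and one hydrogen. The product is `[H]/N=[C:9](/C(=O)O)[NH:4][CH2:7][NH:3]C`, in which the imine unit stands between N3 and C9. Two bonds form, C7-N3 and N4-C9, and one bond, N3-C9, breaks. The double bond C7-N4 drops to a single bond. The reacting atoms N3, C7, N4 and C9 form a ring of four atoms at the transition state.

What would one expect from these structures alone? The forecaster reasoned that C9 should be a good electrophile because of the imino nitrogen and the acid group on it. It reasoned that N4 should be the best nucleophile present (probably a mistake, as an amidine's imino nitrogen is normally more nucleophilic than a simple imine's), so that attack of N4 on C9 would open the reaction. The forecaster thought that N3 could leave only once that new bond was largely made, and that the freed lone pair on N3 would then close onto C7. The forecaster concluded that the path would run in two stages, an addition followed by a rearrangement of the other two bonds. With one bond expected to be advanced and two undeveloped, the transition state should be central. For the barrier the forecaster argued that the angles of a four-centre exchange, the disrupted conjugation of the amidine and the sacrificed imine double bond would all cost energy, while the acid group and the small imine should ease the climb.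

Two conventions come before the numbers. For the energies, what follows is electronic energy at B3LYP-D3(BJ)/def2-SVP in the gas phase wherever nothing else is named, with each barrier counted from the complex of the two partners. For the bonds, the charges are IAO charges and the bond orders are of Wiberg's kind, in the IAO basis.

On the reactant side of the summit the thing to look at is which of the two new contacts has taken on bond order while the old bond to C9 still stands: at 24% of the stretch of the path in which the bonds change the electronic energy at B3LYP-D3(BJ)/def2-SVP in the gas phase is 40.7 kcal/mol above the complex of the two partners, with C7-N3 at 1.84 Å (bond order 0.42), N4-C9 at 2.44 Å (0.06), N3-C9 at 1.47 Å (0.94). As for the sequence of the two forming bonds, along the path C7-N3 changes before N4-C9. The old bond to C9 is placed likewise: along the path C7-N3 changes before N3-C9. The blind forecast that N4 would attack C9 first and N3 would close onto C7 last does not hold. On the pair of bonds at C9, the blind forecast that N4-C9 would change before N3-C9 along the path does not hold: along the path N4-C9 and N3-C9 change together.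

Where does the summit lie? In the calculation the transition state lies at 33% of the stretch of the path in which the bonds change. The blind forecast that the transition state would be central does not hold: judged by how far the bond changes have come, the transition state is early.

The height of that summit comes out as a barrier of 45.1 kcal/mol in electronic energy above the complex of the two partners at B3LYP-D3(BJ)/def2-SVP in the gas phase. A single-point energy on the same geometry yields a barrier of 44.9 kcal/mol in electronic energy above the complex of the two partners at ωB97M-V/def2-TZVP//B3LYP-D3(BJ)/def2-SVP in the gas phase. Concerning the height, the blind forecast of 32.0 kcal/mol for the barrier in electronic energy above the complex of the two partners at B3LYP-D3(BJ)/def2-SVP in the gas phase came out 13.1 kcal/mol too low.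

Beyond the summit the bonds to inspect are the two at C9, one arriving and one departing: at 75% of the stretch of the path in which the bonds change the electronic energy at B3LYP-D3(BJ)/def2-SVP in the gas phase is 21.6 kcal/mol above the complex of the two partners, with C7-N3 at 1.45 Å (bond order 1.00), N4-C9 at 1.51 Å (0.91), N3-C9 at 1.99 Å (0.24). What remains is the form of the profile as a whole: the blind forecast that the path would run in two stages does not hold: the path runs in one stage.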